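Four bonds have to be accounted for between `C[CH2:9][CH2:4][O+:3]=[CH-:5]` and `C[CH:9]([CH:5]=[O:3])[CH3:4]`. C9-H9 breaks and C4-O3 breaks. C9-C5 forms and C4-H9 forms. Reading the drawn structures: C4 is a methylene carbon bonded to O3 and to C9. C9 carries H9 and a methyl group. C5 sits at the end of the chain, drawn with a negative formal charge next to a positively charged O3. In the product, C5 and O3 are the aldehyde group on C9, and C4 has become a methyl group by taking up H9. So the hydrogen changes places between neighbouring carbons, and the unit made of C5 and O3 changes places in the opposite sense. The reacting atoms form a ring of five atoms at the saddle point.

What has to be known before any of this can be trusted? Whose numbers are they, and what kind?

The energies at B97-D3/def2-mSVP are electronic energies in the gas phase, each side as the set optimised it: the energies and the saddle point come from the data set of Grambow, Pattanaik and Green, which checked that the motion of the imaginary mode fits the bonds that change and reports no path followed down from the saddle point. Ours, at B3LYP-D3(BJ)/def2-SVP on the set's geometries, are the bond orders (Wiberg, IAO basis), the IAO charges and any energy named at that level. The set lists the step the other way round, so the barrier at the set's level is counted from the set's energies of the saddle point and of the side told here as the reactant.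

How stretched are the four bonds at the saddle point? The optimised structure has lengths of 1.28 Å for C9-H9 and 2.12 Å for C4-O3 and 2.31 Å for C9-C5 and 1.47 Å for C4-H9 at the transition state. For scale, the bond to oxygen shows a C4-O3 distance of 1.47 Å in the reactant, and the new carbon-carbon bond shows a C9-C5 distance of 1.52 Å in the product.

Lengths of different kinds of bond are awkward to set against each other. What do the bond orders say about how far each has come? On the two breaking bonds: C4-O3 has made 65% of its change in bond order at the transition state, and C9-H9 has made 44% of its change in bond order. On the two forming bonds: C9-C5 has made 26% of its change in bond order, and C4-H9 has made 37% of its change in bond order. For the departing oxygen and the arriving carbon of the same unit, at the transition state, C9-C5 is less advanced than C4-O3. Against the hydrogen that C4 receives, C4-O3 is further along than C4-H9 at the transition state.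

If C4 has given up that share of its bond to O3, where does the charge sit? The calculation finds C4 with a charge of -0.03 e in the reactant and C4 with a charge of -0.20 e at the transition state. Oxygen shows O3 with a charge of -0.23 e in the reactant and O3 with a charge of -0.33 e at the transition state.

Does the saddle point look like either side? Here, on average the four forming and breaking bonds stand at 43% of their change in bond order, and the transition state is central. Is the mode that of a moving hydrogen or of heavy atoms? What is computed is a single imaginary frequency of 1130i cm-1.

Only now the energies. How high is the climb? It comes out as a 42.6 kcal/mol barrier above the reactant. How do the two sides compare? The step has a -67.0 kcal/mol reaction energy. And the way back? It faces a 109.6 kcal/mol reverse barrier above the product.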